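Start with the drawing of `[C-:1]#[N+:5][c:9]1ccc(-c2ccc(C#N)cc2)cc1`. Two six-membered rings are joined by a single bond. One ring carries a cyano group para to that link. The other carries an isocyano group in the para position: its nitrogen N5 is bonded to the ring carbon C9, and its terminal carbon C1 bears the formal negative charge, with the formal positive charge on N5. The product `N#Cc1ccc(-c2cc[c:9]([C:1]#[N:5])cc2)cc1` has the same skeleton with a cyano group on each ring. As drawn, from left to right, this step is a rearrangement of an isocyanide to a nitrile. On the reacting ring, C9-C1 forms and C9-N5 breaks, while N5 and C1 stay bonded to each other.

When I read a computed barrier, I want to know which number I am holding. How high is the climb for this step? What happens to that figure when the kind of energy changes? And where does the count begin?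

For all that comes, energies are given in electronic energy at ωB97M-V/def2-TZVP//B3LYP-D3(BJ)/def2-SVP in the gas phase, unless something else is named, and a barrier is counted from the reactant at its lowest located minimum. For this step, the calculation finds a barrier of 37.2 kcal/mol in electronic energy above the reactant at its lowest located minimum at ωB97M-V/def2-TZVP//B3LYP-D3(BJ)/def2-SVP in the gas phase.

Zero-point energy is the next thing to add: going from electronic energy to electronic energy with zero-point energy at B3LYP-D3(BJ)/def2-SVP in the gas phase lowers the barrier, counted from the reactant at its lowest located minimum, by 1.6 kcal/mol. The barrier in this kind of energy comes out as a barrier of 35.6 kcal/mol in electronic energy with zero-point energy above the reactant at its lowest located minimum at ωB97M-V/def2-TZVP//B3LYP-D3(BJ)/def2-SVP in the gas phase.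

The enthalpy of activation is the heat that a mole of reactant has to take up to reach the saddle point. The computed figure is a barrier of 35.4 kcal/mol in enthalpy above the reactant at its lowest located minimum at ωB97M-V/def2-TZVP//B3LYP-D3(BJ)/def2-SVP in the gas phase. Measured against the bare electronic energy, going from electronic energy to enthalpy at B3LYP-D3(BJ)/def2-SVP in the gas phase lowers the barrier, counted from the reactant at its lowest located minimum, by 1.8 kcal/mol.

Free energy brings two further choices, the treatment of low modes and the standard state. Taking every mode as harmonic, the step has a barrier of 35.4 kcal/mol in free energy (harmonic, 1 atm) above the reactant at its lowest located minimum at ωB97M-V/def2-TZVP//B3LYP-D3(BJ)/def2-SVP in the gas phase. Here, going from electronic energy to free energy (harmonic, 1 atm) at B3LYP-D3(BJ)/def2-SVP in the gas phase lowers the barrier, counted from the reactant at its lowest located minimum, by 1.8 kcal/mol. Changing the standard state gives a barrier of 35.4 kcal/mol in free energy (harmonic, 1 M) above the reactant at its lowest located minimum at ωB97M-V/def2-TZVP//B3LYP-D3(BJ)/def2-SVP in the gas phase. Treating the low modes after Grimme gives a barrier of 35.3 kcal/mol in free energy (low modes after Grimme, 1 atm) above the reactant at its lowest located minimum at ωB97M-V/def2-TZVP//B3LYP-D3(BJ)/def2-SVP in the gas phase, and the other standard state then gives a barrier of 35.3 kcal/mol in free energy (low modes after Grimme, 1 M) above the reactant at its lowest located minimum at ωB97M-V/def2-TZVP//B3LYP-D3(BJ)/def2-SVP in the gas phase. With that treatment, going from electronic energy to free energy (low modes after Grimme, 1 M) at B3LYP-D3(BJ)/def2-SVP in the gas phase lowers the barrier, counted from the reactant at its lowest located minimum, by 1.9 kcal/mol.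

Now the starting point. The reactant here is one molecule, and every figure so far starts from its lowest minimum. The path has a starting point of its own, and there the calculation places a barrier of 37.2 kcal/mol in electronic energy above the minimum at the reactant end of the path at ωB97M-V/def2-TZVP//B3LYP-D3(BJ)/def2-SVP in the gas phase.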